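In `[CH:2]#[N+:4][O-:7].CC(=O)C1=CC(=O)[CH:8]=[CH:9]C1=O>>CC(=O)C1=CC(=O)[C@H:8]2[O:7][N:4]=[CH:2][C@H:9]2C1=O`, C2 carries one hydrogen and is bonded to N4, which bears O7. C8 and C9 each carry one hydrogen, and each is bonded to a ring carbonyl carbon. Their ring holds six atoms and two carbonyl groups, and an acetyl group stands on the ring carbon next to the carbonyl bonded to C9. The step drawn here, read from left to right, is a 1,3-dipolar cycloaddition of a nitrile oxide to an alkene. Two bonds form, C2-C9 and O7-C8, while C9-C8 drops to a single bond and C2-N4 drops from a triple to a double bond. The product holds a new ring of five atoms: O7, N4, C2, C9 and C8.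

The forecaster reasoned that the ring carbonyls and the acetyl group would lower the empty orbital of the alkene. It reasoned that the filled orbital of the dipole would then interact mainly with that empty orbital. The barrier should therefore lie clearly beneath that of a plain alkene. The forecaster reasoned that turning one pi bond of the dipole and the alkene pi bond into two sigma bonds would release much energy. It expected lost conjugation in the ring and eclipsing at the ring fusion to pay back part of that gain.

The setting, unless another is named: electronic energy, ωB97M-V/def2-TZVP//B3LYP-D3(BJ)/def2-SVP, the gas phase, with a barrier measured from the separated molecules. The calculation finds a barrier that comes to 11.1 kcal/mol in electronic energy above the separated molecules at ωB97M-V/def2-TZVP//B3LYP-D3(BJ)/def2-SVP in the gas phase. The blind forecast of 11.0 kcal/mol for the barrier in electronic energy above the separated molecules at ωB97M-V/def2-TZVP//B3LYP-D3(BJ)/def2-SVP in the gas phase was 0.1 kcal/mol too low, which counts as a hit.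

A second count of the climb yields a barrier that comes to 16.1 kcal/mol in electronic energy above the complex of the two partners at ωB97M-V/def2-TZVP//B3LYP-D3(BJ)/def2-SVP in the gas phase.

The choice of method is the next question. Level after level on the same structures (the saddle point and the minima on both sides, from B3LYP-D3(BJ)/def2-SVP), the barrier in electronic energy above the separated molecules in the gas phase reads 6.7 kcal/mol at B3LYP-D3(BJ)/def2-SVP, 11.6 kcal/mol at B3LYP/6-31G(d), 5.0 kcal/mol at B3LYP-D3(BJ)/6-31G(d), 11.3 kcal/mol at ωB97X-D/6-311+G(d,p) and 11.1 kcal/mol at ωB97M-V/def2-TZVP. Taking the level of the geometries as the reference, from B3LYP-D3(BJ)/def2-SVP to B3LYP/6-31G(d)//B3LYP-D3(BJ)/def2-SVP the barrier, counted from the separated molecules, rises by 4.9 kcal/mol; both barriers are in electronic energy in the gas phase. With the same reference, from B3LYP-D3(BJ)/def2-SVP to B3LYP-D3(BJ)/6-31G(d)//B3LYP-D3(BJ)/def2-SVP the barrier, counted from the separated molecules, falls by 1.7 kcal/mol; both barriers are in electronic energy in the gas phase. The third comparison is this one: from B3LYP-D3(BJ)/def2-SVP to ωB97X-D/6-311+G(d,p)//B3LYP-D3(BJ)/def2-SVP the barrier, counted from the separated molecules, rises by 4.6 kcal/mol; both barriers are in electronic energy in the gas phase.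

The medium comes last. At B3LYP-D3(BJ)/def2-SVP, in electronic energy, a conductor-like polarizable continuum model of acetonitrile in place of the gas phase moves the barrier, counted from the separated molecules, by 0.7 kcal/mol: the two values count as about the same. For the second model of that solvent, at B3LYP-D3(BJ)/def2-SVP, in electronic energy, the SMD (solvation model based on density) continuum model of acetonitrile in place of the gas phase moves the barrier, counted from the separated molecules, by 0.3 kcal/mol: the two values count as about the same. Turning to the other solvent, at B3LYP-D3(BJ)/def2-SVP, in electronic energy, a conductor-like polarizable continuum model of toluene in place of the gas phase moves the barrier, counted from the separated molecules, by 0.4 kcal/mol: the two values count as about the same. Its second model completes the series: at B3LYP-D3(BJ)/def2-SVP, in electronic energy, the SMD (solvation model based on density) continuum model of toluene in place of the gas phase moves the barrier, counted from the separated molecules, by 0.8 kcal/mol: the two values count as about the same.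

The step leads to the product. The two sides show a -40.7 kcal/mol reaction energy in electronic energy between the separate, relaxed molecules of the two sides at ωB97M-V/def2-TZVP//B3LYP-D3(BJ)/def2-SVP in the gas phase. The blind forecast of -32.0 kcal/mol for the reaction energy in electronic energy between the separate, relaxed molecules of the two sides at ωB97M-V/def2-TZVP//B3LYP-D3(BJ)/def2-SVP in the gas phase was 8.7 kcal/mol too high. The path shows a -35.8 kcal/mol reaction energy in electronic energy between the minima at the two ends of the path at ωB97M-V/def2-TZVP//B3LYP-D3(BJ)/def2-SVP in the gas phase. The same path carries a -26.4 kcal/mol reaction energy in electronic energy between the minima at the two ends of the path at B3LYP-D3(BJ)/def2-SVP in the gas phase.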